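Student: How high is the barrier when these two molecules close the ring, and what does the transition state look like?

Let us begin with what the forecaster could see, and what not. It had the drawn structures, the list of bonds that change, and the kind of calculation that was asked for. It had no energy, no length and no bond order from the calculation. To fix the names, partner A is `[CH2-:1][N+:3]#[C:6]c1ccc(OC)cc1`, which bears C1, N3 and C6, and partner B is `[CH2:4]=[CH:7]OC`, which bears C4 and C7. In the drawing, partner A carries a formal negative charge on C1 and a formal positive charge on N3, and C6 is attached to an aryl ring with a methoxy group. Partner B is an alkene with a methoxy group on C7 and an unsubstituted methylene end at C4. The product is a five-membered ring. To reach it, C6-C4 forms and C1-C7 forms.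

Now the reasoning. The forecaster pictured C1 as a carbanion-like end with the filled frontier orbital of its molecule gathered on it, but this is probably mistaken, since in such a nitrile ylide that orbital is usually largest on the nitrile carbon, C6. It thought that both molecules were rich in electrons, so that the pairing should be poorly matched and the barrier should stand somewhat above that with an electron-poor alkene. The forecaster reasoned that the methoxy group on the alkene would push electron density toward C4, and that C7 should then carry the main weight of the empty orbital. From this it expected the bond from C1 to C7 to be the shorter of the two new contacts at the saddle point. The forecaster argued that the bond from C6 to C4 would need the nitrile carbon to bend and rehybridise, so that this contact should still be the longer one. It thought that the aryl group might ease that bending slightly. The forecaster judged that the ring closure should release a great deal of energy, since two pi bonds would be traded for two sigma bonds. It concluded that the transition state should therefore come early.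

Turn now to the optimised saddle point, starting with its geometry. The first contact to look at is the one at the nitrile carbon, where the structure has C6-C4 measuring 2.37 Å at the transition state. Here the forecast of 2.80 Å for C6-C4 was 0.43 Å too long. The other contact starts at the methylene carbon of partner A, and the calculation finds C1-C7 measuring 2.44 Å. The forecast of 2.25 Å for C1-C7 was 0.19 Å too short.

Lengths tell only part of how far a bond has come, and bond orders say the rest. A word on their meaning is needed: the charges are IAO charges and the bond orders are of Wiberg's kind, in the IAO basis, at B3LYP-D3(BJ)/def2-SVP. At the saddle point the bond order of C6-C4 at the transition state, 0.27, and that of C1-C7, 0.26, are about the same. Counted against the whole change, the two forming bonds have made 27% of their change in bond order on average at the transition state. On the position of the saddle point along the path, the blind forecast that the transition state would be early holds: the transition state is early.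

What remains is the energy, and it needs a convention: unless something else is named, an energy here is an enthalpy at ωB97M-V/def2-TZVP on geometries from B3LYP-D3(BJ)/def2-SVP in the gas phase, and a barrier is counted from the complex of the two partners. Between the two ends, the ring closure comes with a reaction energy in enthalpy between the minima at the two ends of the path at ωB97M-V/def2-TZVP//B3LYP-D3(BJ)/def2-SVP in the gas phase that comes to -66.1 kcal/mol. For the climb itself, the computed profile has a barrier in enthalpy above the complex of the two partners at ωB97M-V/def2-TZVP//B3LYP-D3(BJ)/def2-SVP in the gas phase that comes to 15.1 kcal/mol. As to that height, the blind forecast of 13.0 kcal/mol for the barrier in enthalpy above the complex of the two partners at ωB97M-V/def2-TZVP//B3LYP-D3(BJ)/def2-SVP in the gas phase was 2.1 kcal/mol too low.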